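I look at the drawn step before anything else: `c1(C(=O)NCC2CC2)ncc([c:4]([Cl:5])c1)OCc1cc(Cl)ccc1.[n-:8]1cccc1>>c1c(COc2[c:4](cc(nc2)C(=O)NCC2CC2)-[n:8]2cccc2)cc(Cl)cc1.[Cl-:5]`.

The forecaster reasoned that charge in the ring could rest on the ring nitrogen para to C4. It reasoned that the carboxamide group would add further withdrawal of electrons. It argued that the neighbouring benzyloxy group would donate electrons and raise the barrier. The forecaster thought that pyrrolide would be a fairly poor nucleophile because its charge was spread over its ring. It assumed that the anion would begin in strong contact with the amide hydrogen or the ring hydrogens. It expected part of that contact to be given up over C4. It guessed one figure for the barrier from these points.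

The forecaster pictured C4-N8 as largely made at the transition state. It pictured C4-Cl5 as moderately stretched there. It reasoned that a weak nucleophile would need close approach to a nearly tetrahedral C4. It guessed a length for each of the two bonds from that picture.

I leave the forecast there and go back to the structures.

In kind, the step is an attack of an anionic nucleophile on an aromatic carbon that bears a halogen.

I read the drawn atoms once more. C4 carries Cl5 in the substrate. N8 is the anionic nitrogen of the pyrrolide, a ring of five atoms. In the product C4 carries N8, and chloride stands alone. So C4-N8 forms and C4-Cl5 breaks. I have my two bonds. Now I want the numbers.

Behind both energies and geometries stands a neural network potential, OrbMol v2.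

The zero is the complex of both partners, in gas-phase electronic energy.

How high is this step? The computation finds a 17.9 kcal/mol barrier. The blind guess of 19.0 kcal/mol for the barrier ended up 1.1 kcal/mol too high. The start is one located arrangement of the partners, in one conformer, which need not be the lowest.

I note the balance of the step next, and I commit it to memory: a -27.1 kcal/mol reaction energy between the path's two minima, with the products together as one complex.

Now I turn to the geometry. One definition comes first. GFN2-xTB yielded charges and Wiberg bond orders.

I take the forming bond. The optimised structure shows a C4-N8 separation of 2.01 Å at the saddle point. The forecast of 1.85 Å for C4-N8 came out 0.16 Å too short.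

I stay with this bond. The same structure carries a C4-N8 bond order of 0.38. For comparison, I set beside it a C4-N8 distance of 1.41 Å in the path's last minimum.

That leaves the carbon-chlorine bond, my last item. I begin with C4-Cl5 at 1.73 Å at the reactant end. Then I read a C4-Cl5 bond order of 0.92 in the transition state. The computed saddle point has a C4-Cl5 distance of 1.77 Å in the transition structure. The forecast of 2.05 Å for C4-Cl5 turned out 0.28 Å too long. The potential imitates ωB97M-V with def2-TZVPD. The energy of the saddle point was lowered by three tenths of a kcal/mol, to match DFT on steps of this kind.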